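`COC(=O)C[C@:9]12O[C@H:8]([CH:2]=[CH:4]1)[C:6](C(F)(F)F)=[C:1]2C(F)(F)F>>COC(=O)C[c:9]1o[cH:8][cH:2][cH:4]1.FC(F)(F)[C:6]#[C:1]C(F)(F)F`

`FC(F)(F)[C:6]1=[C:1](C(F)(F)F)[C@@:9]2(c3ccc(Br)cc3)O[C@@H:8]1[CH:2]=[CH:4]2>>FC(F)(F)[C:6]#[C:1]C(F)(F)F.Brc1ccc(-[c:9]2o[cH:8][cH:2][cH:4]2)cc1`

The two reactions drawn here belong to one class: read from left to right, each is a retro-Diels-Alder loss of an alkyne from a 7-oxanorbornadiene to a furan.

Single change: the group on C9. The (methoxycarbonyl)methyl member carries there a methylene joined to a methyl ester; the 4-bromophenyl member carries a benzene ring joined directly to C9, with bromine on the ring carbon opposite that link. The rest of the two reactants is the same. Each reactant is a bicycle with an oxygen bridge between C9 and C8. Two carbon bridges link those atoms as well: one runs through C4 and C2, joined by a double bond, with C4 on C9 and C2 on C8; the other runs through C1 and C6, also joined by a double bond, with C1 on C9 and C6 on C8. C1 and C6 each bear a trifluoromethyl group, and C8 bears a hydrogen.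

Bonds, the same for both members: C9-C1 and C8-C6 break, and no new bond forms between atoms that were apart. C6-C1 rises to a triple bond, C4-C2 drops to a single bond, and C9-C4 and C2-C8 rise to double bonds. The bridging oxygen stays on C9 and C8.

Position of the change: the group sits directly on C9, an atom that loses a bond. C8, the other bridgehead atom that loses one, bears its hydrogen in both members.

Products: a furan built from C9, C4, C2, C8 and the oxygen, with the varied group still on C9, and an alkyne of C1 and C6 with their trifluoromethyl groups, the same molecule from both members.

A barrier means, for both members, the height above the reactant at its lowest located minimum; at 1.0 kcal/mol or less a gap counts as too close to call; both kinds of energy are asked on one set of geometries, optimised at B3LYP-D3(BJ)/def2-SVP, with the harmonic frequencies from there; all barriers here come from one level, B3LYP-D3(BJ)/def2-SVP, in the gas phase; for the free energies every molecule counts as an ideal gas at 1 atm and 298.15 K.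

In electronic energy the barrier is 32.5 kcal/mol for the (methoxycarbonyl)methyl member and 28.4 kcal/mol for the 4-bromophenyl member: the 4-bromophenyl member has the lower one, by 4.1 kcal/mol.

The (methoxycarbonyl)methyl member's barrier stands at 29.1 kcal/mol and the 4-bromophenyl member's at 25.7 kcal/mol in free energy: the two lie 3.4 kcal/mol apart, and the 4-bromophenyl member has the lower barrier.

The change from electronic energy to free energy moves the (methoxycarbonyl)methyl member's barrier by -3.4 kcal/mol and the 4-bromophenyl member's by -2.7 kcal/mol; the gap, the 4-bromophenyl member's barrier less the (methoxycarbonyl)methyl member's, goes from -4.1 kcal/mol to -3.4 kcal/mol: a move of 0.7 kcal/mol.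

With 202 pairs of 157 reactions of this class counted, by size, the median move is 3.7 kcal/mol for a barrier and 0.2 kcal/mol for a gap, and eight gaps of ten move by 0.5 kcal/mol or less; the order that is called in electronic energy, in 95 pairs, stands in free energy in 82, is turned round in none and is too close to call in 13; the count holds this pair too.

If a further pair of this class is in question, the estimate of the gap in free energy is the gap in electronic energy, to within 0.5 kcal/mol in eight cases of ten; a barrier by itself moves by 3.7 kcal/mol in the median, at least twice as far as a gap (0.2 kcal/mol); what is counted is how the change of the kind of energy carries through a pair, not the error of the harmonic treatment.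

This pair's own move of the gap, 0.7 kcal/mol, lies beyond the 0.5 kcal/mol of eight in ten; and the order stands: the lower barrier is the 4-bromophenyl member's in electronic energy and in free energy.

How often such an estimate holds was counted on some computed cases of the class; for further cases it may hold less often.

Outside that comparison, on the same geometries, the more reliable ωB97M-V/def2-TZVP gives electronic barriers of 38.2 kcal/mol for the (methoxycarbonyl)methyl member and 35.6 kcal/mol for the 4-bromophenyl member.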